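Start with what the forecaster could see, and what it could not: the structures, the bonds that change, the level and the medium were in view, and no number of the calculation was. You get the same starting point, so here is the reaction as drawn: `C/[N+:8]([CH2-:2])=[CH:1]\[C:6](C)=O.c1cncc([C:7]#[CH:9])c1>>C[N:8]1[CH2:2][CH:9]=[C:7](c2cccnc2)[C@@H:1]1[C:6](C)=O`.

As drawn, from left to right, this step is a 1,3-dipolar cycloaddition of an azomethine ylide to an alkyne.

Partner A is `[CH2-:2]/[N+:8](C)=[CH:1]/[C:6](C)=O`, which bears C1, C2, C6 and N8, and partner B is `[CH:9]#[C:7]c1cccnc1`, which bears C7 and C9.

Read the structures from the left. N8 carries a methyl group and stands between C2, a methylene end, and C1. C1 carries one hydrogen and the acetyl group, whose carbonyl carbon is C6. In the other molecule, C7 carries the pyridine ring and C9 is the terminal carbon of the triple bond. Two bonds form, C1-C7 and C2-C9. The product carries a five-membered ring.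

What would you do with that much? The forecaster judged partner A to be the nucleophilic partner. It expected C2 to carry most of the negative charge, with the acetyl group attenuating C1. Attack at C9 should be best received because the negative charge would then sit on C7, where the pyridyl ring could delocalise it. The forecaster thought the two preferences would reinforce each other. It expected C2-C9 to be shorter than C1-C7 at the transition state, and it guessed a length for each.

And the height of the barrier? The forecaster argued that the pyridyl ring would activate the alkyne moderately and that the acetyl group would lower the nucleophilicity of partner A. It assumed that an alkyne would react less readily than a comparable alkene. The forecaster reasoned from these points to a figure for the barrier above the complex. The forecaster expected an early transition state because the ring closure should be strongly exothermic and the bonds should still be long.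

Now open the calculation. The saddle point studied has the s-cis shape: the oxygen of the carbonyl group on C1 stands on the same side of its bond to C1 as the double bond C1-N8. Start with the bond at the methylene end. How long is it there? The optimised structure has C2-C9 at 2.23 Å at the transition state. The forecast of 2.20 Å for C2-C9 proved 0.03 Å too short, which counts as a hit.

Now the bond at the acetyl-bearing carbon: here you find C1-C7 at 2.74 Å. The forecast of 2.60 Å for C1-C7 proved 0.14 Å too short, which counts as a hit. For scale, look at C1-C7 at 1.53 Å at the product end of the path and C2-C9 at 1.50 Å.

Lengths are one measure, and bond orders give you a second. The charges are IAO charges and the bond orders are of Wiberg's kind, in the IAO basis, at B3LYP-D3(BJ)/def2-SVP. How far have the two new bonds come? The saddle point carries C2-C9 with a bond order of 0.31 at the transition state and C1-C7 with a bond order of 0.13. C2-C9 has made 29% of its change in bond order, and C1-C7 has made 13% of its change in bond order. On average the two forming bonds stand at 21% of their change in bond order. The blind forecast that the transition state would be early holds: the saddle point is early.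

Look also at bonds within the partners: the same structure has C7-C9 with a bond order of 2.54 at the transition state, C1-C6 with a bond order of 1.17 and C2-N8 with a bond order of 1.37.

Which pair of frontier orbitals stands nearer? The gap from the HOMO of partner B to the LUMO of partner A at B3LYP-D3(BJ)/def2-SVP, 5.4 eV, is larger than the gap from the HOMO of partner A to the LUMO of partner B at B3LYP-D3(BJ)/def2-SVP, 3.8 eV.

What does it cost to reach the saddle point? Energies come in here, so fix the convention. Unless something else is named, an energy here is an electronic energy at PBE0-D3(BJ)/def2-TZVP on geometries from B3LYP-D3(BJ)/def2-SVP in the gas phase and a barrier is counted from the complex of the two partners. Begin with the shapes of the partners: the electronic distortion energy of partner A at B3LYP-D3(BJ)/def2-SVP in the gas phase, 6.6 kcal/mol, and that of partner B, 6.4 kcal/mol, are about the same. Against that stands an electronic interaction energy of -15.7 kcal/mol between the two distorted partners at the transition state at B3LYP-D3(BJ)/def2-SVP in the gas phase. The step as a whole has a reaction energy of -66.6 kcal/mol at PBE0-D3(BJ)/def2-TZVP//B3LYP-D3(BJ)/def2-SVP in the gas phase, in electronic energy, between the minima at the two ends of the path.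

So how high is the barrier? Keeping the structures of the saddle point and of the minima on both sides as B3LYP-D3(BJ)/def2-SVP gave them, the barrier in electronic energy above the complex of the two partners in the gas phase is 6.0 kcal/mol at B3LYP-D3(BJ)/def2-SVP, 7.1 kcal/mol at M06-2X/6-31G(d), 4.4 kcal/mol at PBE0-D3(BJ)/def2-SVP, 9.1 kcal/mol at ωB97M-V/def2-TZVP and 5.6 kcal/mol at PBE0-D3(BJ)/def2-TZVP. The blind forecast of 13.0 kcal/mol for the barrier in electronic energy above the complex of the two partners at PBE0-D3(BJ)/def2-TZVP//B3LYP-D3(BJ)/def2-SVP in the gas phase proved 7.4 kcal/mol too high.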